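The structures already say which groups flank the reacting atoms. In `O=[N+]([O-])c1ccc([C:2]#[N+:9][O-:4])cc1`, C2 carries a benzene ring with a nitro group at the para position, and C2 is joined by a triple bond to N9, which bears O4; the drawing puts a positive formal charge on N9 and a negative one on O4. In `O=C[C:7](Cl)=[CH2:3]`, C7 carries a chlorine atom and a formyl group and is joined by a double bond to C3, a methylene end with two hydrogens. The reaction as drawn joins the two: `O=[N+]([O-])c1ccc([C:2]#[N+:9][O-:4])cc1.O=C[C:7](Cl)=[CH2:3]>>O=C[C@@:7]1(Cl)[O:4][N:9]=[C:2](c2ccc([N+](=O)[O-])cc2)[CH2:3]1`. The step drawn here, read from left to right, is a 1,3-dipolar cycloaddition of a nitrile oxide to an alkene.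

The product holds a ring of five atoms, C2, C3, C7, O4 and N9, and two bonds form to close it, C2-C3 and O4-C7. The chlorine atom and the formyl group stay on C7, which becomes a ring carbon with four different substituents; the nitrophenyl ring stays on C2. In the same step C3-C7 drops to a single bond. C2-N9, drawn as a triple bond on the left, is drawn as a double bond in the ring. The formal charges on N9 and O4 are gone in the product. The drawing thus pairs C2 with the methylene end C3 and O4 with the substituted carbon C7.

What the drawing leaves open is the course of the step: how the energy runs and how the two new bonds share the path. For what comes, the level is B3LYP-D3(BJ)/def2-SVP in the gas phase, the energies are given in electronic energy and a barrier is counted from the complex of the two partners, unless something else is named. Bond orders are Wiberg bond orders in the IAO basis and charges are IAO charges. The path has a single stage. The atoms to watch along it are C2 and C3 on one side and O4 and C7 on the other. At 25% of the stretch of the path in which the bonds change, the electronic energy at B3LYP-D3(BJ)/def2-SVP in the gas phase is 12.9 kcal/mol above the complex of the two partners, with C2-C3 at 2.20 Å (bond order 0.28), O4-C7 at 2.52 Å (0.12).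

Where does the transition state lie? The transition state comes at 28% of the stretch of the path in which the bonds change. How high is the barrier? The calculation finds a barrier that comes to 13.0 kcal/mol above the complex of the two partners, in electronic energy at B3LYP-D3(BJ)/def2-SVP in the gas phase. Beside it stands a barrier that comes to 16.4 kcal/mol above the complex of the two partners, in electronic energy at ωB97M-V/def2-TZVP//B3LYP-D3(BJ)/def2-SVP in the gas phase.

Which of the two new bonds has come further at that saddle point? At the transition state, C2-C3 is further along than O4-C7. How far have the bond changes come overall? Judged by how far the bond changes have come at the transition state, 24% on average (under 40% early, over 60% late), the transition state is early; the per cent of the stretch says where it lies on the way, which is another measure. Do C2-C3 and O4-C7 change together or one after the other? Along the path O4-C7 lags behind C2-C3. Where does each reach its midpoint? C2-C3 is half changed at 37% of the stretch of the path in which the bonds change, and O4-C7 is half changed at 67% of that stretch.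

The same atoms, C2, C3, O4 and C7, close the account of the stretch. At 97% of the stretch of the path in which the bonds change, the electronic energy at B3LYP-D3(BJ)/def2-SVP in the gas phase is 29.8 kcal/mol below the complex of the two partners, with C2-C3 at 1.52 Å (bond order 0.98), O4-C7 at 1.55 Å (0.85). The path goes on beyond the point at 97% of that stretch: the energy there is still 6.1 kcal/mol above the minimum at the product end of the path. The step comes with a reaction energy of -35.9 kcal/mol between the minima at the two ends of the path, in electronic energy at B3LYP-D3(BJ)/def2-SVP in the gas phase. On the same geometries the more reliable ωB97M-V/def2-TZVP gives this step a reaction energy of -45.6 kcal/mol.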